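Which groups sit on the reacting atoms of `COC(=O)[C:8]1=[C:3](C(=O)OC)[CH2:4][C:1](=[O:7])[CH2:5]1>>COC(=O)[C:8]([C:3](C(=O)OC)=[CH2:4])=[CH2:5].[C-:1]#[O+:7]`? The ring has five atoms: C1, C3, C4, C5 and C8. C1 carries the carbonyl oxygen O7 and is otherwise bonded to its two ring neighbours, C4 and C5. Each of these two is a methylene group, with two hydrogens and no substituent. C4 is joined to C3 and C5 to C8, and C3 and C8 are the two carbons of the ring double bond. Each of them bears an ester group, so each methylene carbon has an ester-bearing carbon as its other neighbour.

What leaves? The right-hand side holds carbon monoxide, made of C1 and O7, so both ring bonds at C1 have to go. Two bonds break, C4-C1 and C5-C1. C1-O7 is a double bond in the ketone as drawn and a triple bond in the product, with a formal negative charge on C1 and a formal positive charge on O7.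

What becomes of the four carbons left behind? No hydrogen moves and no ester group moves. The ring is open: C4, C3, C8 and C5 make a chain, `[CH2:4]=[C:3]([C:8](=[CH2:5])C(=O)OC)C(=O)OC`, with C4 and C5 at its ends. C4-C3 rises to a double bond, C8-C5 rises to a double bond, and C3-C8 drops to a single bond. The drawn product is therefore a diene, with two methylene ends and an ester group on each inner carbon. One molecule has given two.

How high is the barrier to this loss of carbon monoxide?

Energies are electronic, at B3LYP-D3(BJ)/def2-SVP; the barrier is counted from the minimum at the reactant end of the path; each number in a solvent rests on single points at the gas-phase geometries and is set against the gas phase; 0.5 kcal/mol or less counts as about the same. The calculation gives the loss of carbon monoxide from `COC(=O)C1=C(C(=O)OC)CC(=O)C1` a barrier of 52.9 kcal/mol in the gas phase.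

Acetonitrile raises the barrier by 1.8 kcal/mol in the conductor-like model and raises it by 4.1 kcal/mol in SMD. Toluene raises the barrier by 1.1 kcal/mol in the conductor-like model and raises it by 3.5 kcal/mol in SMD. In the conductor-like model the barrier comes out 0.7 kcal/mol higher in acetonitrile than in toluene.

The charges are IAO charges. The labelled atoms are, as drawn, the ring carbons C1, C3, C4, C5 and C8 and the oxygen O7, and the bonds that change at them are C4-C1 and C5-C1, which break, C4-C3 and C8-C5, which rise to double bonds, C3-C8, which drops to a single bond, and C1-O7, which becomes a triple bond. At the transition state the labelled atoms bear 0.39 e less charge, signs aside, than at the reactant end of the path. Take 100 steps computed alike whose labelled atoms bear over 0.10 e less charge, signs aside, at the transition state: acetonitrile in the conductor-like model lowers the barrier in 31 of them, leaves it about the same in 36 and raises it in 33; this step is among the 33 with the higher barrier; in SMD acetonitrile raises this step's barrier.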